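The forecaster could see the structures and the bonds that change. It could see no number from the calculation. I take the same drawing and reason from there: `c1ccccc1/N=N/c1ccc(/N=N/c2c(N)on[c:9]2[O-:2])cc1.[CH3:3][Cl:5]>>c1(ccccc1)/N=N/c1ccc(/N=N/c2[c:9]([O:2][CH3:3])noc2N)cc1.[Cl-:5]`. In kind, the step is a displacement of halide from an alkyl halide by an aryloxide.

I read the drawing. O2 is bonded to C9 of a five-membered ring and bears the negative charge. That ring holds one oxygen and one nitrogen. The carbon next to C9 carries an azo group. That group links to a benzene ring, then to a second azo group, then to a second benzene ring. The remaining ring carbon carries an amino group. C3 is a methyl carbon bonded to Cl5. O2-C3 forms. C3-Cl5 breaks. In the product, O2 carries the methyl group and chloride is a separate ion.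

Now the forecast. The forecaster pictured O2 attacking C3 from the side opposite Cl5. It reasoned that the charge on O2 would spread into the ring and on into the long azo chain, but it was mistaken about the chain, as resonance carries that charge only to the ring nitrogen. On that premise, it judged this anion to be very stabilised and weakly basic. It expected attack to cost real energy, because charge would have to be pulled back onto O2. The forecaster argued that chloride would gain no stabilisation on leaving and that the driving force would be small. It expected an anion like this to need more than a strongly basic anion would. It reasoned that a weak nucleophile with little driving force would give a fairly late transition state. It expected C3-Cl5 to be stretched past its normal length. It expected O2-C3 to stay long beside a finished ether bond.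

Now I turn to the calculation. Both energies and geometries were obtained with OrbMol v2, a neural network potential. The zero is the partners' complex, with gas-phase electronic energy, unless noted.

I go to the height of the step. The computation finds a barrier of 16.9 kcal/mol. The blind forecast of 21.0 kcal/mol for the barrier lies 4.1 kcal/mol over the calculated value. The path started from a single starting conformer.

Next, the geometry of the saddle point. Here I find O2-C3-Cl5 at 177° at the saddle. Charges and Wiberg bond orders were computed with GFN2-xTB. The two bonds that change on the drawing have a bond order of 0.36 for O2-C3 in the transition structure and a bond order of 0.52 for C3-Cl5. By these bond orders, the transition state lies earlier than the fairly late one forecast. The bond to the ring has a bond order of 1.38 for C9-O2.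

Now the bond to chlorine. The reactant has a C3-Cl5 separation of 1.81 Å in the path's first minimum. The saddle point has a C3-Cl5 distance of 2.26 Å in the transition state. The guess of 2.20 Å for C3-Cl5 is 0.06 Å shorter than the calculated value.

One bond remains, the new one. The product has an O2-C3 distance of 1.45 Å at the path's end. At the transition state I get an O2-C3 distance of 1.99 Å at the saddle point. The guess of 1.90 Å for O2-C3 is 0.09 Å shorter than the calculated value. The potential stands in for ωB97M-V in def2-TZVPD.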